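In `O[CH3:9].[H]/N=[CH:5]/[N:1](N)N>>[H]/N=[CH:5]/[CH2:9]O.N[NH:1]N`, a hydroxyl group and H9 sit on C9 of methanol, along with two further hydrogens. In the second molecule, C5 carries one hydrogen and a double bond to an imine nitrogen, and N1, on its single bond to C5, carries two amino groups. A class here gathers steps in which the same bonds change; in this step a carbon-carbon bond forms, a hydrogen-nitrogen bond forms, a carbon-hydrogen bond breaks and a carbon-nitrogen bond breaks; its fellow members are steps that start from two molecules, from a public data set, recomputed here. The sorting looks at the changing bonds and at which of them share an atom, at nothing beyond in the molecules; the members hold up to 10 non-hydrogen atoms.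

Which bonds are lost, and from which molecule? Each molecule gives up one bond. In methanol, `[CH3:9]O`, C9-H9 breaks. In `[H]/N=[CH:5]/[N:1](N)N`, N1-C5 breaks.

Which atoms are joined in their place? Each new bond links an atom of methanol to an atom of the other molecule. C9-C5 forms between the two carbons, and H9-N1 forms between the hydrogen and the nitrogen.

What is new in the products? C5 now bears C9, which holds the hydroxyl group and two hydrogens, in `[H]/N=[CH:5]/[CH2:9]O`. N1 now bears the former H9 and stands at the centre of a chain of three nitrogen atoms, `NNN`.

What shape do the reacting atoms take at the saddle point? There C9, H9, N1 and C5 form a ring of four atoms, joined in that order.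

Gas phase, electronic energies, barriers from the separated molecules; the geometries come from B3LYP-D3(BJ)/def2-SVP.

-6.3 kcal/mol: by so much this step's barrier moves from B3LYP/def2-SVP, 74.1 kcal/mol, to B3LYP-D3(BJ)/def2-SVP, 67.8 kcal/mol. Its class, 130 steps computed alike, has a median of -6.1 kcal/mol for that change, with eight of ten from -7.7 kcal/mol to -4.8 kcal/mol: this step lies inside that span. For a next step of this class computed alike, add the class's median to its barrier at B3LYP/def2-SVP and allow 1.6 kcal/mol either way for the barrier at B3LYP-D3(BJ)/def2-SVP: the sum lay that near in eight of ten or more of the steps counted. This step's own barriers, 74.1 kcal/mol at B3LYP/def2-SVP and 67.8 kcal/mol at B3LYP-D3(BJ)/def2-SVP, differ by 6.3 kcal/mol; once the median is added the distance is 0.2 kcal/mol (the sum: 68.0 kcal/mol): within the allowance. This step belongs to the 130 steps counted.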